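`C[SiH:9](C)[O:6]/[CH:5]=[CH:4]\[C:8](C(F)(F)F)=[O:1]`

I read the groups first. Si9 carries two methyl groups and a hydrogen, and it sits on O6. O6 sits on C5, which bears one hydrogen. C8 carries the trifluoromethyl group and is double-bonded to O1. C4 joins C5 to C8.

The reaction as drawn: `C[SiH:9](C)[O:6]/[CH:5]=[CH:4]\[C:8](C(F)(F)F)=[O:1]>>C[SiH:9](C)[O:1]/[C:8](C(F)(F)F)=[CH:4]\[CH:5]=[O:6]`.

As drawn, from left to right, this step is a 1,5-shift of a silyl group between the two oxygens of a silyl enol ether of a 1,3-dicarbonyl compound.

So O1-Si9 forms and O6-Si9 breaks. C8-C4 rises to a double bond, and C5-O6 rises to a double bond. O1-C8 drops to a single bond, and C4-C5 drops to a single bond.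

Before any number, I ask what a forecaster would expect from these structures. The forecaster pictured silicon partly bonded to both oxygens at once. It reasoned that silicon tolerates such expansion well. The forecaster expected a barrier well below that of a normal bond-breaking step. The forecaster reasoned that a trifluoromethyl group on a carbonyl carbon destabilizes that carbonyl. It expected the product to be the lower-energy isomer, with the carbonyl moved to C5 and the conjugation kept.

Now the height of the climb. Barriers are counted from the reactant at its lowest located minimum; unless something else is named they are given in electronic energy, in the gas phase, at ωB97M-V/def2-TZVP//B3LYP-D3(BJ)/def2-SVP.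

I start from the bare electronic energy. The calculation gives a 10.1 kcal/mol barrier in electronic energy above the reactant at its lowest located minimum at ωB97M-V/def2-TZVP//B3LYP-D3(BJ)/def2-SVP in the gas phase.

The blind forecast of 15.0 kcal/mol for the barrier in electronic energy above the reactant at its lowest located minimum at ωB97M-V/def2-TZVP//B3LYP-D3(BJ)/def2-SVP in the gas phase was 4.9 kcal/mol too high.

Now I put in the zero-point energy. That brings me to a 10.1 kcal/mol barrier in electronic energy with zero-point energy above the reactant at its lowest located minimum at ωB97M-V/def2-TZVP//B3LYP-D3(BJ)/def2-SVP in the gas phase.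

I go one kind further. I write down a 9.3 kcal/mol barrier in enthalpy above the reactant at its lowest located minimum at ωB97M-V/def2-TZVP//B3LYP-D3(BJ)/def2-SVP in the gas phase.

Then comes free energy, with every mode treated harmonically. I get a 12.5 kcal/mol barrier in free energy (harmonic, 1 atm) above the reactant at its lowest located minimum at ωB97M-V/def2-TZVP//B3LYP-D3(BJ)/def2-SVP in the gas phase.

For a dissolved species the standard state of a free energy is a fixed concentration, the molar one, and for a gas it is a fixed pressure. I switch to the molar state and land on a 12.5 kcal/mol barrier in free energy (harmonic, 1 M) above the reactant at its lowest located minimum at ωB97M-V/def2-TZVP//B3LYP-D3(BJ)/def2-SVP in the gas phase.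

I treat the low modes differently now, and I stay with the molar state. The calculation holds an 11.6 kcal/mol barrier in free energy (low modes after Grimme, 1 M) above the reactant at its lowest located minimum at ωB97M-V/def2-TZVP//B3LYP-D3(BJ)/def2-SVP in the gas phase.

I keep the geometries and change the level. Keeping the structures of the saddle point and of the minima on both sides as B3LYP-D3(BJ)/def2-SVP gave them, the barrier in electronic energy above the reactant at its lowest located minimum in the gas phase is 10.0 kcal/mol at B3LYP-D3(BJ)/def2-SVP, 11.3 kcal/mol at B3LYP-D3(BJ)/def2-TZVP, 11.7 kcal/mol at M06-2X/def2-TZVP, 12.4 kcal/mol at ωB97X-D/6-311+G(d,p) and 10.1 kcal/mol at ωB97M-V/def2-TZVP.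

Solvent goes last, and I take two solvents. Going from the gas phase to the SMD (solvation model based on density) continuum model of acetonitrile at B3LYP-D3(BJ)/def2-SVP, in electronic energy, moves the barrier, counted from the reactant at its lowest located minimum, by 0.4 kcal/mol, which counts as about the same. Going from the gas phase to the SMD (solvation model based on density) continuum model of toluene at B3LYP-D3(BJ)/def2-SVP, in electronic energy, moves the barrier, counted from the reactant at its lowest located minimum, by 0.0 kcal/mol, which counts as about the same.

Where does the step lead? The calculation gives a -0.4 kcal/mol reaction energy in electronic energy between the minima at the two ends of the path at ωB97M-V/def2-TZVP//B3LYP-D3(BJ)/def2-SVP in the gas phase.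

The blind forecast of -5.0 kcal/mol for the reaction energy in electronic energy between the separate, relaxed molecules of the two sides at ωB97M-V/def2-TZVP//B3LYP-D3(BJ)/def2-SVP in the gas phase was 4.6 kcal/mol too low.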